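The first thought on seeing the structures would be to ask which atoms must change partners. The step as drawn is `Clc1c(Cl)[c:9](c2c(c1)n([C@@H]1O[C@H](COC(=O)C)[C@@H](OC(=O)C)[C@H]1OC(=O)C)c(Cl)n2)[Cl:7].[n-:1]1cccc1>>c1c[n:1](-[c:9]2c3nc(Cl)n(c3cc(Cl)c2Cl)[C@@H]2O[C@H](COC(C)=O)[C@@H](OC(=O)C)[C@H]2OC(=O)C)cc1.[Cl-:7]`. The drawing shows an attack by an anion on an aromatic carbon that bears a halogen. The substrate bears four chlorine atoms on a benzimidazole and carries a five-membered sugar ring with three acetate groups. C9 is the benzo-ring carbon that bears Cl7, and in the pyrrolide the formal negative charge stands on N1. Two bonds change: C9-N1 forms and C9-Cl7 breaks, and chloride leaves as the second product.

The forecaster reasoned that the pyridine-like imidazole nitrogen and the other chlorines would take up negative charge during attack. The forecaster judged the activation of the ring to be moderate, with no nitro group to help. The forecaster also thought the pyrrolide a soft nucleophile and mistook it for a weakly basic one, though it is a fairly strong base. The anion would have to give up its contacts with the sugar and acetate hydrogens to reach C9, and the neighbouring chlorine should add a small penalty. The forecaster concluded that these costs would fix the barrier. The forecaster pictured a transition state in the addition-like region, with the ring carbon pyramidalised. The forecaster expected C9-N1 to be clearly formed, though longer than in the product. C9-Cl7 was expected to be stretched, since chloride loss should be under way and incomplete.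

The source of structures and energies is OrbMol v2 (a neural network potential). Gas-phase electronic energy is meant, measured from the complex of the two partners, unless noted. Overall the step comes with a reaction energy that comes to -32.0 kcal/mol between the two end minima, the products lying together as one complex. For the climb itself the calculation arrives at a barrier that comes to 28.1 kcal/mol. The blind forecast of 18.5 kcal/mol for the barrier turned out 9.6 kcal/mol too low. The path started from a single starting conformer.

GFN2-xTB yielded the Wiberg bond orders and the charges. On the charge between the partners, the pyrrolide has given up charge at the transition state, and the substrate has taken up charge at the transition state. The two changing bonds carry a C9-N1 bond order of 0.36 at the saddle point and a C9-Cl7 bond order of 0.97.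

The distances come next, bond by bond. For the new bond the computation yields a C9-N1 distance of 1.41 Å at the product end of the path and a C9-N1 distance of 2.06 Å at the saddle. The forecast of 1.85 Å for C9-N1 was 0.21 Å too short. The bond to chlorine has a C9-Cl7 distance of 1.72 Å at the start of the path and a C9-Cl7 distance of 1.75 Å in the transition structure. The guess of 2.08 Å for C9-Cl7 came out 0.33 Å too long. The potential was fitted to ωB97M-V with def2-TZVPD. One shift fitted to DFT on similar steps lowered the energy of the saddle point by three tenths of a kcal/mol.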